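Student: What changes in this step, bond by bond?

Tutor: Start with the groups in `CC[C:2]1=[CH:7][CH2:8][O:9][S@@:1](=O)[CH2:6]1>>CC[C:2]([CH:7]=[CH2:8])=[CH2:6].O=[S:1]=[O:9]`. An ethyl group sits on C2; C6, a methylene carbon, joins C2 to S1; C8, another methylene carbon, joins C7 to O9; and S1 carries an oxygen outside the ring. The step drawn here, read from left to right, is a retro-hetero-Diels-Alder loss of sulfur dioxide from a sultine to a diene. The left side is one molecule, a ring of six atoms that runs S1, O9, C8, C7, C2, C6, with a double bond between C2 and C7. The right side holds two molecules. One is the diene `[CH2:8]=[CH:7][C:2](=[CH2:6])CC`, a chain of C6, C2, C7 and C8 with the ethyl group on C2. The other is sulfur dioxide, `O=[S:1]=[O:9]`, with S1 at its centre. C6-S1 breaks and C8-O9 breaks. C6-C2 rises to a double bond. C7-C8 rises to a double bond. C2-C7 drops to a single bond. O9-S1 rises to a double bond.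

One set of geometries, optimised at B3LYP-D3(BJ)/def2-SVP, serves both levels; each reaction energy is taken between the separate, relaxed molecules of the two sides; the energies are electronic, in the gas phase. The reaction energy of this step is 11.9 kcal/mol at M06-2X/def2-TZVP, 9.8 kcal/mol at ωB97M-V/def2-TZVP; the shift is -2.1 kcal/mol. For this class (326 counted steps), the median shift is -2.0 kcal/mol and eight of ten fall between -2.5 kcal/mol and -1.1 kcal/mol; among those counted, this step lies inside that span. With a further step of this class in hand, the estimate of the reaction energy at ωB97M-V/def2-TZVP is the value at M06-2X/def2-TZVP less 2.0 kcal/mol; the margin is 0.9 kcal/mol (how far the span above reaches from its median); that margin is on the change of level alone. Applied to this step, the rule turns 11.9 kcal/mol into 9.9 kcal/mol (less 2.0 kcal/mol); at ωB97M-V/def2-TZVP the calculation gives 9.8 kcal/mol, 0.1 kcal/mol away, inside the margin.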